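What does one group on an aldehyde carbon do to the barrier of a ring closure across a diene? The difluoromethyl member is drawn as `CC[C:1]1=[CH:5][CH:8]=[CH:3]C1.FC(F)[CH:6]=[O:9]>>CC[C@:1]12C[C@H:3]([CH:8]=[CH:5]1)[O:9][C@@H:6]2C(F)F`, and the propyl member as `CC[C:1]1=[CH:5][CH:8]=[CH:3]C1.CCC[CH:6]=[O:9]>>CCC[C@H:6]1[C@:1]2(CC)C[C@@H:3]([CH:8]=[CH:5]2)[O:9]1`. Both start from the same diene, `CC[C:1]1=[CH:5][CH:8]=[CH:3]C1`. The aldehydes are `[O:9]=[CH:6]C(F)F`, with a difluoromethyl group on C6, and `CCC[CH:6]=[O:9]`, with a propyl group on C6. Two bonds form in each member: C1-C6 joins the diene to the carbonyl carbon, and C3-O9 joins it to the carbonyl oxygen. C6-O9 drops to a single bond, C1-C5 and C8-C3 each drop to a single bond, and C5-C8 rises to a double bond. The varied group therefore stands directly on an atom that gains a bond. Three questions are open. How high is the barrier with each group? What happens at the carbon that carries the group, and what at the oxygen? Where does each step end?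

Unless something else is named, barriers are counted from the separated molecules and given in electronic energy, in the gas phase, at ωB97M-V/def2-TZVP//B3LYP-D3(BJ)/def2-SVP. In the calculation, from the difluoromethyl member to the propyl member the barrier in electronic energy above the separated molecules at ωB97M-V/def2-TZVP//B3LYP-D3(BJ)/def2-SVP in the gas phase goes up by 8.3 kcal/mol, from 12.9 kcal/mol to 21.2 kcal/mol.

The bond to ask about next is C1-C6, at the atom that carries the varied group. The saddle point of the difluoromethyl member shows lengths of 1.99 Å for C1-C6 and 2.07 Å for C3-O9 at the transition state of the difluoromethyl member, and that of the propyl member shows lengths of 1.99 Å for C1-C6 and 2.03 Å for C3-O9 at the transition state of the propyl member. For the progress of the two new bonds, bond orders are Wiberg bond orders in the IAO basis, at B3LYP-D3(BJ)/def2-SVP. On that scale, the two members are about the same in the C1-C6 distance, the share of its change in bond order that C1-C6 has made and the share of its change in bond order that C3-O9 has made, all at the transition state. The other new bond ends at the carbonyl oxygen, and there C3-O9 at the transition state of the propyl member, 2.03 Å, is shorter than that bond at the transition state of the difluoromethyl member, 2.07 Å. As for the position along the path, the transition state is central in both members.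

The step closes to the two bridged products, `CC[C@@]12C=C[C@@H](C1)O[C@@H]2C(F)F` and `CCC[C@@H]1O[C@@H]2C=C[C@@]1(CC)C2`. Between these end points and their starting molecules, the reaction energy in electronic energy between the separate, relaxed molecules of the two sides at ωB97M-V/def2-TZVP//B3LYP-D3(BJ)/def2-SVP in the gas phase for the propyl member, -10.9 kcal/mol, is higher than that for the difluoromethyl member, -18.6 kcal/mol.

The barriers can also be read from the energies at the level of the geometries: the barrier in electronic energy above the separated molecules at B3LYP-D3(BJ)/def2-SVP in the gas phase for the propyl member, 18.3 kcal/mol, is higher than that for the difluoromethyl member, 8.5 kcal/mol.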